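The bonds to be made and broken stand in the reaction `[CH:2]#[N+:3][NH-:5].C1CC([CH:7]=[CH2:8])C1>>C1CC([C@@H:7]2[NH:5][N:3]=[CH:2][CH2:8]2)C1`. The step drawn here, read from left to right, is a 1,3-dipolar cycloaddition of a nitrile imine to an alkene. Two bonds form, C2-C8 and N5-C7, and the drawing marks no bond as lost outright. C2-N3 drops from a triple to a double bond, and C8-C7 drops to a single bond.

The nitrile imine is a chain of three heavy atoms, C2, N3 and N5. C2 is its carbon end and bears a single hydrogen; it is triply bonded to N3, which carries the formal positive charge. N3 is singly bonded to N5, which bears one hydrogen and the formal negative charge. These two hydrogens are the only substituents of the chain. The alkene is a vinyl group on a cyclobutane ring. C8 is its methylene end, with two hydrogens. C7 bears one hydrogen and is bonded to a carbon of the saturated four-membered ring, and no bond of that ring stands among those that change.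

The new connections pair the ends of the two molecules: the carbon end C2 meets the methylene end C8, and the nitrogen end N5 meets C7, the alkene carbon that carries the cyclobutane ring. At the saddle point the reacting atoms form a ring of five atoms.

The product holds a new five-membered ring, closed by C2-C8 and N5-C7, with both formal charges gone. C7 is now a stereocentre carrying the cyclobutyl group.

The geometries come from B3LYP-D3(BJ)/def2-SVP; the barriers, electronic energies in the gas phase, count from the separated molecules. This step's barrier reads 8.4 kcal/mol at M06-2X/def2-TZVP and 7.3 kcal/mol at ωB97M-V/def2-TZVP, a move by -1.1 kcal/mol. Among the 173 steps of its class computed alike the median move is -1.2 kcal/mol; between -1.7 kcal/mol and -0.7 kcal/mol lie eight of ten: this step lies inside that span. In eight of ten or more of these steps the class's median, added to the barrier at M06-2X/def2-TZVP, gave the barrier at ωB97M-V/def2-TZVP to within 0.5 kcal/mol: on a next step of the class computed alike allow for that much. On this step itself 8.4 kcal/mol with the median added gives 7.2 kcal/mol, 0.1 kcal/mol from the 7.3 kcal/mol at ωB97M-V/def2-TZVP: within that allowance; with nothing added the two barriers lie 1.1 kcal/mol apart; this step is itself among the 173 steps counted.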